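`C[C:7](C)([CH:4](C(F)(F)F)C(F)(F)F)[N+:1](C)(C)[O-:6]`

C4 carries two trifluoromethyl groups and the hydrogen H4. Its neighbour C7 carries two methyl groups and the nitrogen N1. N1 bears two further methyl groups and the oxygen O6, and the drawing puts a positive formal charge on N1 and a negative one on O6. Drawn in full, the step is `C[C:7](C)([CH:4](C(F)(F)F)C(F)(F)F)[N+:1](C)(C)[O-:6]>>C[C:7](C)=[C:4](C(F)(F)F)C(F)(F)F.C[N:1](C)[OH:6]`.

Which bonds change? H4-O6 forms, H4-C4 and C7-N1 break in the same step, and C4-C7 rises to a double bond. The products are the alkene `CC(C)=C(C(F)(F)F)C(F)(F)F` and the hydroxylamine `CN(C)O`. The step drawn here, read from left to right, is a Cope elimination.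

How easy should this step be? The forecaster reasoned that the two trifluoromethyl groups would make H4 acidic and that the basic oxide oxygen would take it up readily. It expected that acidity to bring the barrier down against a simple amine oxide. For the overall change, the forecaster judged the charge-separated reactant to be a high-energy species, and it expected the neutral products to lie clearly below it. It also expected the fluorinated alkene to temper that gain, so the step should be moderately downhill.

How high is the barrier? The level is ωB97M-V/def2-TZVP//B3LYP-D3(BJ)/def2-SVP in the gas phase, the energies are given in electronic energy and a barrier is counted from the reactant at its lowest located minimum, unless something else is named. The saddle point stands at a barrier of 12.8 kcal/mol above the reactant at its lowest located minimum, in electronic energy at ωB97M-V/def2-TZVP//B3LYP-D3(BJ)/def2-SVP in the gas phase. The blind forecast of 22.0 kcal/mol for the barrier in electronic energy above the reactant at its lowest located minimum at ωB97M-V/def2-TZVP//B3LYP-D3(BJ)/def2-SVP in the gas phase was 9.2 kcal/mol too high.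

What becomes of that number as the kind of energy changes? The first stop is a barrier of 9.0 kcal/mol above the reactant at its lowest located minimum, in electronic energy with zero-point energy at ωB97M-V/def2-TZVP//B3LYP-D3(BJ)/def2-SVP in the gas phase. Enthalpy comes next, with a barrier of 9.2 kcal/mol above the reactant at its lowest located minimum, in enthalpy at ωB97M-V/def2-TZVP//B3LYP-D3(BJ)/def2-SVP in the gas phase. Free energy then gives a barrier of 8.3 kcal/mol above the reactant at its lowest located minimum, in free energy (harmonic, 1 atm) at ωB97M-V/def2-TZVP//B3LYP-D3(BJ)/def2-SVP in the gas phase. Going from electronic energy to free energy (harmonic, 1 atm) at B3LYP-D3(BJ)/def2-SVP in the gas phase lowers the barrier, counted from the reactant at its lowest located minimum, by 4.5 kcal/mol.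

The treatment of low modes after Grimme gives each vibration an entropy between that of a harmonic oscillator and that of a free rotor, closer to the rotor the softer the vibration, while zero-point energy and enthalpy stay harmonic. This treatment yields a barrier of 8.6 kcal/mol above the reactant at its lowest located minimum, in free energy (low modes after Grimme, 1 atm) at ωB97M-V/def2-TZVP//B3LYP-D3(BJ)/def2-SVP in the gas phase. A change of standard state gives a barrier of 8.3 kcal/mol above the reactant at its lowest located minimum, in free energy (harmonic, 1 M) at ωB97M-V/def2-TZVP//B3LYP-D3(BJ)/def2-SVP in the gas phase and a barrier of 8.6 kcal/mol above the reactant at its lowest located minimum, in free energy (low modes after Grimme, 1 M) at ωB97M-V/def2-TZVP//B3LYP-D3(BJ)/def2-SVP in the gas phase.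

From where is the climb counted? The path has a starting minimum of its own, and that is a second zero. Counted from there, the calculation has a barrier of 12.8 kcal/mol above the minimum at the reactant end of the path, in electronic energy at ωB97M-V/def2-TZVP//B3LYP-D3(BJ)/def2-SVP in the gas phase.

Where does the step lead? The path closes with a -7.4 kcal/mol reaction energy between the minima at the two ends of the path, in electronic energy at ωB97M-V/def2-TZVP//B3LYP-D3(BJ)/def2-SVP in the gas phase. The geometry method shows a -10.1 kcal/mol reaction energy between the minima at the two ends of the path, in electronic energy at B3LYP-D3(BJ)/def2-SVP in the gas phase. Full separation brings a -0.9 kcal/mol reaction energy between the separate, relaxed molecules of the two sides, in electronic energy at ωB97M-V/def2-TZVP//B3LYP-D3(BJ)/def2-SVP in the gas phase. The blind forecast of -16.0 kcal/mol for the reaction energy in electronic energy between the separate, relaxed molecules of the two sides at ωB97M-V/def2-TZVP//B3LYP-D3(BJ)/def2-SVP in the gas phase was 15.1 kcal/mol too low.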